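Which bonds change in `c1coc(/[CH:1]=[CH:5]/[CH2:9][N:2]=[N+:6]=[N-:8])c1>>c1coc([C@@H:1]([N:8]=[N+:6]=[N-:2])[CH:5]=[CH2:9])c1`, and what barrier do I allow for a step like this one?

N8-C1 has to be made and N2-C9 has to be broken. As drawn, from left to right, this step is a [3,3]-sigmatropic shift of an allylic azide (Winstein rearrangement).

Let us take the reactant slowly, from one end of the molecule to the other. A furan ring, five atoms with one oxygen and four carbons, stands at one end. It bears its side chain on a ring carbon next to the oxygen, and that side chain begins at C1. C1 and C5 each carry one hydrogen and are joined by a double bond drawn trans. C9 is a methylene carbon with two hydrogens, bonded to C5 and to N2. N2 opens the azide group, a chain of three nitrogens: N2, then N6 with a formal positive charge, then N8 at the free end with a formal negative charge.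

Read along the bonds, the reacting atoms run C1, C5, C9, N2, N6, N8, and the new bond N8-C1 joins the two ends of that row. The furan ring takes part in none of the listed bond changes. Along the carbon chain, C5-C1 drops to a single bond and C9-C5 rises to a double bond.

In the product, C1 is a stereocentre bearing a hydrogen, the furan ring, C5 and N8. N8 now opens the azide group, N6 still carries the formal positive charge, and N2 is the free end with the formal negative charge. C5 and C9 make up a vinyl group with C9 as its methylene end.

Barriers from the reactant at its lowest located minimum, in electronic energy, in the gas phase, on geometries optimised at B3LYP-D3(BJ)/def2-SVP. +3.6 kcal/mol: by so much this step's barrier moves from B3LYP-D3(BJ)/def2-SVP, 25.2 kcal/mol, to ωB97M-V/def2-TZVP, 28.8 kcal/mol. The 54 steps of its class computed alike show +2.5 kcal/mol in the median for that change, eight of ten between +2.2 kcal/mol and +3.3 kcal/mol: this step lies over the upper end of that span. What to allow for on a next step of this class computed alike: 0.8 kcal/mol around the barrier at B3LYP-D3(BJ)/def2-SVP with the class's median added, as in eight of ten or more of these steps. This step's own sum, 27.7 kcal/mol, misses its barrier at ωB97M-V/def2-TZVP by 1.1 kcal/mol: more than the allowance; with nothing added the two barriers lie 3.6 kcal/mol apart; this step is itself among the 54 steps counted.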